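Study notes on losing the azo bridge from `CC[C@@H]1[C@@H](C)[C@H:8]2[CH:4]=[N:9][C@:1]1(C)[N:6]=[N:3]2`. Start with the drawing. The molecule is bicyclic, and three bridges link C1 and C8. C1 carries a methyl group and is bonded to N9 of the imine. C8 carries a hydrogen and is bonded to C4, the other end of that imine. The azo bridge runs from N6 on C1 to N3 on C8. The third bridge is two saturated carbons: the one on C1 has an ethyl group and the one on C8 has a methyl group.

Now compare both sides of the reaction. C1-N6 breaks and N3-C8 breaks, and N6-N3 rises to a triple bond as dinitrogen leaves. C8-C4 rises to a double bond, C1-N9 rises to a double bond, and C4-N9 drops to a single bond.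

What would one expect from this alone? The forecaster reasoned that a weak pair of carbon-nitrogen single bonds flanking the azo group should make the extrusion easy. It thought that releasing the bicyclic frame should help the barrier as well. It expected no extra stabilisation from the product ring to pull the barrier down. For the overall energy, it expected the new triple bond and the released frame to carry the balance.

Time for numbers, and the convention comes with them: energies are given in electronic energy at ωB97M-V/def2-TZVP//B3LYP-D3(BJ)/def2-SVP in the gas phase, unless something else is named, and a barrier is counted from the reactant at its lowest located minimum. For this saddle point, the calculation gives a barrier of 11.0 kcal/mol in electronic energy above the reactant at its lowest located minimum at ωB97M-V/def2-TZVP//B3LYP-D3(BJ)/def2-SVP in the gas phase. The blind forecast of 24.0 kcal/mol for the barrier in electronic energy above the reactant at its lowest located minimum at ωB97M-V/def2-TZVP//B3LYP-D3(BJ)/def2-SVP in the gas phase was 13.0 kcal/mol too high. The overall step has a reaction energy of -34.2 kcal/mol in electronic energy between the separate, relaxed molecules of the two sides at ωB97M-V/def2-TZVP//B3LYP-D3(BJ)/def2-SVP in the gas phase. The blind forecast of -48.0 kcal/mol for the reaction energy in electronic energy between the separate, relaxed molecules of the two sides at ωB97M-V/def2-TZVP//B3LYP-D3(BJ)/def2-SVP in the gas phase was 13.8 kcal/mol too low.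

Next, change the level of theory and leave the structures alone. Keeping the structures of the saddle point and of the minima on both sides as B3LYP-D3(BJ)/def2-SVP gave them, the barrier in electronic energy above the reactant at its lowest located minimum in the gas phase is 7.6 kcal/mol at B3LYP-D3(BJ)/def2-SVP, 7.1 kcal/mol at B3LYP/6-31G(d), 9.5 kcal/mol at M06-2X/def2-TZVP, 11.4 kcal/mol at ωB97X-D/6-311+G(d,p) and 11.0 kcal/mol at ωB97M-V/def2-TZVP. Taking the shifts in turn, going from B3LYP-D3(BJ)/def2-SVP to B3LYP/6-31G(d)//B3LYP-D3(BJ)/def2-SVP, in electronic energy in the gas phase, moves the barrier, counted from the reactant at its lowest located minimum, by 0.5 kcal/mol, which counts as about the same. The next one to note down: going from B3LYP-D3(BJ)/def2-SVP to M06-2X/def2-TZVP//B3LYP-D3(BJ)/def2-SVP, in electronic energy in the gas phase, raises the barrier, counted from the reactant at its lowest located minimum, by 1.9 kcal/mol. And to finish the set, going from B3LYP-D3(BJ)/def2-SVP to ωB97X-D/6-311+G(d,p)//B3LYP-D3(BJ)/def2-SVP, in electronic energy in the gas phase, raises the barrier, counted from the reactant at its lowest located minimum, by 3.8 kcal/mol.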